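The ring in which the bonds change has five atoms, and it can be read from the drawn equation of one member of this series: `COC(=O)C[N+:6](=[CH2:3])[O-:5].COB(OC)[C:2]#[CH:1]>>COB(OC)[C:2]1=[CH:1][O:5][N:6](CC(=O)OC)[CH2:3]1`. Its atoms are C1 and C2 of the alkyne and C3, N6 and O5 of the nitrone. The alkyne, `COB(OC)[C:2]#[CH:1]`, is the same molecule in all four members; it carries boron with its two methoxy groups on C2 and a hydrogen on C1.

Read across the equation, the structures say what must happen. C3-C2 forms between the methylene end of the nitrone and the boron-bearing carbon of the alkyne. O5-C1 forms between the oxygen of the nitrone and the alkyne carbon that bears the hydrogen. These two new bonds close the ring. In the drawn product, C3-N6 drops to a single bond, and C2-C1 is a double bond where the reactant has a triple bond. N6 carries a formal positive charge and O5 a formal negative charge in the reactant; neither charge stands in the product, `COB(OC)[C:2]1=[CH:1][O:5][N:6](CC(=O)OC)[CH2:3]1`. Boron stays on C2, now a ring atom of the double bond.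

What differs from member to member is one group, the group on N6. The four nitrones are `[CH2:3]=[N+:6]([O-:5])CC(=O)OC`, with the (methoxycarbonyl)methyl group; `[CH2:3]=[N+:6]([O-:5])c1ccccc1`, with the phenyl group; `C=CC[N+:6](=[CH2:3])[O-:5]`, with the allyl group; and `[CH2:3]=[N+:6]([O-:5])C1CC1`, with the cyclopropyl group. In every case the group stands outside the ring of reacting atoms, on the atom that lies between C3 and O5, the two nitrone atoms that take up a new bond. N6 itself takes up none. The ring at the transition state has five atoms in all four members, and the atoms that bond to one another are the same, so any grouping has to come from the group on N6.

Each of these groups is attached through carbon, and the attached carbon divides them into two pairs. In the (methoxycarbonyl)methyl and allyl members, N6 bears a methylene carbon. The multiple bond of each group lies one atom away from that methylene: the carbonyl of the ester in the one, the carbon-carbon double bond in the other. In the phenyl and cyclopropyl members, N6 bears a carbon that belongs to a ring. The phenyl group is a ring of six carbons, the cyclopropyl group a ring of three. A second reading cuts across the first: the cyclopropyl group alone has no multiple bond, and the phenyl group alone has one that starts at the attached carbon.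

Several questions are then open. How high is the barrier in each member? Which other quantity changes from member to member along with it: the reaction energy, a distance at the transition state, or the progress of the two new bonds? The discussion here concerns these four members and no others.

The energies come in under one convention: unless something else is named, an energy here is an electronic energy at ωB97M-V/def2-TZVP on geometries from B3LYP-D3(BJ)/def2-SVP in the gas phase and a barrier is counted from the separated molecules. In rising order of the barrier in electronic energy above the separated molecules at ωB97M-V/def2-TZVP//B3LYP-D3(BJ)/def2-SVP in the gas phase: the phenyl member, 6.3 kcal/mol; the (methoxycarbonyl)methyl member, 8.8 kcal/mol; the allyl member, 10.1 kcal/mol, and the cyclopropyl member, 10.7 kcal/mol, about the same. The four barriers cover a range of 4.4 kcal/mol between the lowest and the highest value of the barrier in electronic energy above the separated molecules at ωB97M-V/def2-TZVP//B3LYP-D3(BJ)/def2-SVP in the gas phase in the series. A second figure of the same kind is a range of 5.0 kcal/mol between the lowest and the highest value of the barrier in electronic energy above the separated molecules at B3LYP-D3(BJ)/def2-SVP in the gas phase in the series.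

Next comes the energy gap between the two sides of the drawn equation. In rising order of the reaction energy in electronic energy between the separate, relaxed molecules of the two sides at ωB97M-V/def2-TZVP//B3LYP-D3(BJ)/def2-SVP in the gas phase: the (methoxycarbonyl)methyl member, -51.5 kcal/mol, and the phenyl member, -51.2 kcal/mol, about the same; the allyl member, -48.9 kcal/mol, and the cyclopropyl member, -48.9 kcal/mol, about the same. Among the four members, in every pair that differs in both, the lower barrier in electronic energy above the separated molecules at ωB97M-V/def2-TZVP//B3LYP-D3(BJ)/def2-SVP in the gas phase goes with the lower reaction energy between the separate, relaxed molecules of the two sides; in one further pair the barrier differs though the reaction energy does not.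

The next quantity is a distance at the transition state, taken on the bond between the nitrone oxygen and the alkyne. In rising order of the length of O5-C1 at the transition state: the allyl member, 1.92 Å, and the cyclopropyl member, 1.94 Å, about the same; the phenyl member, 1.99 Å, and the (methoxycarbonyl)methyl member, 2.01 Å, about the same. Among the four members, in every pair that differs in both, the lower barrier in electronic energy above the separated molecules at ωB97M-V/def2-TZVP//B3LYP-D3(BJ)/def2-SVP in the gas phase goes with the longer O5-C1 distance at the transition state; in one further pair the barrier differs though that distance does not.

The partner bond, C3-C2, forms in the same step. The two members linked through a methylene have C3-C2 at 2.25 Å at the transition state of the (methoxycarbonyl)methyl member and C3-C2 at 2.28 Å at the transition state of the allyl member. The two members linked through a ring carbon have C3-C2 at 2.27 Å at the transition state of the phenyl member and C3-C2 at 2.23 Å at the transition state of the cyclopropyl member.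

Lengths leave open how far the bonding itself has come, and for that a measure is needed: bond orders are Wiberg bond orders in the IAO basis, at B3LYP-D3(BJ)/def2-SVP. Where on the path does the transition state stand? The transition state is early in all four members. How far have the two new bonds come by then? The two forming bonds have made 31% of their change in bond order on average at the transition state of the (methoxycarbonyl)methyl member, and the two forming bonds have made 31% of their change in bond order on average at the transition state of the phenyl member. The two forming bonds have made 34% of their change in bond order on average at the transition state of the allyl member, and the two forming bonds have made 35% of their change in bond order on average at the transition state of the cyclopropyl member.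

Which of the two new bonds has come further? O5-C1 and C3-C2 are about equally far along at the transition state of the (methoxycarbonyl)methyl member, O5-C1 and C3-C2 are about equally far along at the transition state of the phenyl member, and O5-C1 and C3-C2 are about equally far along at the transition state of the cyclopropyl member. Evenness across the pair has its own measure, and the calculation assigns a synchronicity of 0.97 at the transition state of the (methoxycarbonyl)methyl member, a synchronicity of 0.94 at the transition state of the phenyl member, and a synchronicity of 0.94 at the transition state of the cyclopropyl member. For the allyl member, the calculation arrives at a synchronicity of 0.90 at the transition state of the allyl member.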